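`O=[CH:5]/[CH:9]=C\[C:6]#[N:2]`

A: Take the ring of four reacting atoms at the saddle point, C5, N2, C6 and C9, in the step `O=[CH:5]/[CH:9]=C\[C:6]#[N:2]>>O=[CH:5][N:2]=[c:6]1c[cH:9]1`.

B: Read it off the structures for me. What is bonded to what at the start?

A: The reactant carries a formyl group, with C5 as its carbon, on C9. C9 is double-bonded to an unlabelled carbon, and that carbon holds the cyano group, whose carbon is C6 and whose nitrogen is N2.

B: And at the end?

A: C5 is bonded to N2, and N2 is double-bonded to C6. C6 belongs to a three-membered ring with C9 and the unlabelled carbon.

B: Then which bonds change?

A: C5-N2 and C9-C6 are new bonds, and C5-C9 breaks. C6-N2 is drawn triple in the reactant and double in the product.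

B: Where do the geometries come from?

A: The saddle point and the minima on both sides were optimised at B3LYP-D3(BJ)/def2-SVP. Every other level here is a single point on those geometries.

B: Two things are open, then. How high is the barrier for this step, and how far does the number differ from level to level?

A: What follows is electronic energy at B3LYP-D3(BJ)/def2-SVP in the gas phase wherever nothing else is named, with each barrier counted from the minimum at the reactant end of the path. Let us take the differences ahead of the barriers themselves.

B: Take them one at a time. What is the first?

A: Going from B3LYP-D3(BJ)/def2-SVP to B3LYP/def2-SVP//B3LYP-D3(BJ)/def2-SVP, in electronic energy in the gas phase, moves the barrier, counted from the minimum at the reactant end of the path, by 0.4 kcal/mol, which counts as about the same.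

B: And the next?

A: Going from B3LYP-D3(BJ)/def2-SVP to M06-2X/def2-TZVP//B3LYP-D3(BJ)/def2-SVP, in electronic energy in the gas phase, moves the barrier, counted from the minimum at the reactant end of the path, by 0.2 kcal/mol, which counts as about the same.

B: Now the barriers themselves, level by level.

A: On the geometries optimised at B3LYP-D3(BJ)/def2-SVP, the saddle point's and those of the minima on both sides, the barrier in electronic energy above the minimum at the reactant end of the path in the gas phase comes to 90.0 kcal/mol at B3LYP-D3(BJ)/def2-SVP, 90.4 kcal/mol at B3LYP/def2-SVP and 89.8 kcal/mol at M06-2X/def2-TZVP.

B: One more quantity, between the two ends of the path. What reaction energy does each level give?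

A: The calculation gives a 35.4 kcal/mol reaction energy in electronic energy between the minima at the two ends of the path at B3LYP-D3(BJ)/def2-SVP in the gas phase. Beside it stands a 35.0 kcal/mol reaction energy in electronic energy between the minima at the two ends of the path at B3LYP/def2-SVP//B3LYP-D3(BJ)/def2-SVP in the gas phase. The third figure is a 30.9 kcal/mol reaction energy in electronic energy between the minima at the two ends of the path at M06-2X/def2-TZVP//B3LYP-D3(BJ)/def2-SVP in the gas phase.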